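Note to self, reading the drawing of `O=[S:5]1(=O)[CH2:9][CH:4]=[CH:3][C@@H:1]1c1ccc(Cl)cc1>>O=[S:5]=O.Clc1ccc(/[CH:1]=[CH:3]\[CH:4]=[CH2:9])cc1`: S5 is a sulfonyl sulfur carrying two oxygens, C1 bears a para-chlorophenyl group and one hydrogen, and C9 is a bare methylene, with C1 and C9 each bonded to S5.

As drawn, from left to right, this step is a cheletropic loss of sulfur dioxide from a 3-sulfolene to a diene.

The reactant `O=[S:5]1(=O)[CH2:9][CH:4]=[CH:3][C@@H:1]1c1ccc(Cl)cc1` is a five-membered ring of one sulfur and four carbons. Its ring double bond is C4-C3, and C1 is its stereocentre. The product side has two molecules. `O=[S:5]=O` is sulfur dioxide: S5 with its two oxygens, now bonded to no carbon. `[CH2:9]=[CH:4]/[CH:3]=[CH:1]\c1ccc(Cl)cc1` is an open chain of four carbons running C1, C3, C4, C9, with the aryl group on the C1 end and a methylene end at C9.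

Two bonds break: C9-S5 and C1-S5. C9-C4 rises to a double bond. C3-C1 rises to a double bond. C4-C3 drops to a single bond. The stereocentre at C1 is gone in the product, where C1 is a doubly bonded carbon. Across C3-C1 the drawing is cis: the aryl group and C4 stand on the same side of that double bond.

Throughout this class one molecule becomes two; both reaction energies are taken between the separate, relaxed molecules of the two sides, the reactant side's energy being taken off the product side's; a single level serves throughout, B3LYP-D3(BJ)/def2-SVP in the gas phase, for geometries and harmonic frequencies too.

In electronic energy the reaction energy is 6.4 kcal/mol, with zero-point energy 3.2 kcal/mol: this step's correction comes to -3.2 kcal/mol.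

Every vibration keeps some energy even at absolute zero, its zero-point energy; one molecule ends as two, so some vibrations have turned into free motion, and the product side holds less zero-point energy.

Leaving the class aside and counting all 8,144 computed steps in which one molecule becomes two, none larger than 24 non-hydrogen atoms, around a median of -3.8 kcal/mol, four in five of the corrections lie from -5.0 kcal/mol to -2.4 kcal/mol; so a step of no known class is estimated by its electronic reaction energy less 3.8 kcal/mol, with 1.4 kcal/mol as the margin.

In this class by itself 493 steps are counted: a median correction of -3.5 kcal/mol, with four in five from -3.8 kcal/mol to -3.2 kcal/mol; this step's own correction lies at the upper end of that range.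

For a further step of the class: take 3.5 kcal/mol off its electronic reaction energy to obtain the one with zero-point energy; margin 0.3 kcal/mol, as far as that range reaches from the median; a margin here is on the correction alone, not on the reaction energy's own accuracy.

For this step the coarser estimate is 2.6 kcal/mol, the computed value 3.2 kcal/mol: 0.6 kcal/mol away, inside the coarser rule's margin of 1.4 kcal/mol.

The class's rule yields 6.4 kcal/mol less 3.5 kcal/mol, that is 2.9 kcal/mol, and leaves 0.3 kcal/mol to the computed 3.2 kcal/mol: inside the class's margin of 0.3 kcal/mol; on this step the class's rule is the closer of the two. B3LYP-D3(BJ)/def2-SVP puts this step's electronic reaction energy too low: on the same geometries ωB97M-V/def2-TZVP gives +15.9 kcal/mol.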